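At the reactant end of the path lies the sulfoxide `C[S@@](=O)C1CCC(C(F)(F)F)(C(F)(F)F)CC1`, built on a six-membered carbon ring. One ring carbon carries two trifluoromethyl groups, and the ring carbon across from it carries the sulfur atom. The step under discussion, with its reacting atoms labelled, is `C[S@@:4](=[O:7])[CH:5]1CCC(C(F)(F)F)(C(F)(F)F)C[CH2:3]1>>C[S:4][OH:7].FC(F)(F)C1(C(F)(F)F)CC[CH:5]=[CH:3]C1`. In these labels S4 is the sulfur atom: it holds a methyl group, is double-bonded to O7 and is joined to the ring at C5. C3, a ring neighbour of C5, bears H3. The chain of bonds from O7 to H3 runs through S4, C5 and C3.

As drawn, from left to right, this step is a sulfoxide syn elimination.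

Setting the two sides of the drawing against each other, H3-O7 forms, H3-C3 breaks, C5-S4 breaks, S4-O7 drops to a single bond, and C3-C5 rises to a double bond. On the left, C5 holds one hydrogen besides its bonds to S4 and to two ring carbons; on the right, C5 and C3 each hold one hydrogen and share the double bond. The carbon with the two trifluoromethyl groups and the ring's other methylene carbons appear unchanged on the right-hand side. The sulfur atom keeps its methyl group and O7, which now carries the former H3, in `CSO`, and the ring stays behind as `FC(F)(F)C1(C(F)(F)F)CC=CCC1`. The energy along the way and the state of these bonds at the highest point have to come from the calculation.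

The level is B3LYP-D3(BJ)/def2-SVP in the gas phase, the energies are given in electronic energy and a barrier is counted from the minimum at the reactant end of the path, unless something else is named. By bond order is meant the Wiberg bond order in the IAO basis, by charge the IAO charge.

Take H3 with O7 and C3, and S4 with C5. 3% into the stretch of the path in which the bonds change, the electronic energy at B3LYP-D3(BJ)/def2-SVP in the gas phase stands at 7.4 kcal/mol above the minimum at the reactant end of the path; H3-O7 is 2.00 Å long (bond order 0.05), H3-C3 is 1.11 Å long (0.89), C5-S4 is 2.07 Å long (0.74).

Where does the transition state lie? 52% of the stretch of the path in which the bonds change lies before the transition state. How high does the path stand there? The calculation arrives at a barrier that comes to 24.7 kcal/mol above the minimum at the reactant end of the path, in electronic energy at B3LYP-D3(BJ)/def2-SVP in the gas phase. Beside it stands a barrier that comes to 35.7 kcal/mol above the minimum at the reactant end of the path, in electronic energy at ωB97M-V/def2-TZVP//B3LYP-D3(BJ)/def2-SVP in the gas phase.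

How far, in bond order, have H3-O7, H3-C3 and C5-S4 come at the transition state? At the transition state the three forming and breaking bonds stand, on average, at 50% of their change in bond order; under 40% counts as early and over 60% as late, so it is central; the per cent of the stretch measures something else, the place on the way.

Now H3 again, with O7 and C3, and S4 with C5. 52% into the stretch of the path in which the bonds change, the electronic energy at B3LYP-D3(BJ)/def2-SVP in the gas phase stands at 24.7 kcal/mol above the minimum at the reactant end of the path; H3-O7 is 1.29 Å long (bond order 0.40), H3-C3 is 1.31 Å long (0.48), C5-S4 is 2.44 Å long (0.39). At 52% of that stretch the path is not yet at its end: the energy there lies 22.7 kcal/mol above the minimum at the product end of the path. The step comes out with a 2.0 kcal/mol reaction energy between the minima at the two ends of the path, in electronic energy at B3LYP-D3(BJ)/def2-SVP in the gas phase. A basis as small as def2-SVP describes oxidised sulfur poorly. On the same geometries the more reliable ωB97M-V/def2-TZVP gives this step a reaction energy of +10.2 kcal/mol.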